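In the drawn reaction, `O=C[C:9]1=[C:7](Cl)[CH2:2][O:8][C:6](=O)[CH2:3]1>>O=C[C:9]([C:7](Cl)=[CH2:2])=[CH2:3].O=[C:6]=[O:8]`, a formyl group sits on C9 and a chlorine atom on C7, and these two carbons are joined by the ring's double bond. Neither reacting methylene carbon carries a substituent: C3 lies between C9 and the carbonyl carbon C6, and C2 lies between C7 and the ring oxygen O8. The reactant is a cyclic ester with a six-membered ring, closed through O8 and C6, and C6 bears the exocyclic carbonyl oxygen. Two ring bonds break in this step: C3-C6 breaks on one side of the ring and C2-O8 breaks on the other, and the ring opens into two molecules. C6 departs with both of its oxygens as carbon dioxide, in which O8-C6 rises to a double bond. In the remaining four-carbon chain, C3-C9 and C7-C2 each rise to a double bond and C9-C7 drops to a single bond, giving a diene whose two methylene ends are C3 and C2. Of this reaction's class 45 reactions are computed by us and summarised on a card (the numbers of one class's reactions, counted together); each is, as drawn, a retro-hetero-Diels-Alder loss of carbon dioxide from a 3,6-dihydro-2-pyranone to a diene; without exception they start from a 3,6-dihydro-2-pyranone with groups at positions 4 and 5, neither of them an aryl or hetaryl group; they have 9 to 12 non-hydrogen atoms in all. The setting: electronic energy, ωB97M-V/def2-TZVP//B3LYP-D3(BJ)/def2-SVP, the gas phase; a barrier is measured from the minimum at the reactant end of the path. With 45.3 kcal/mol as their median, eight of ten of the card's barriers fall between 36.4 kcal/mol and 50.5 kcal/mol. Tried on its own members, each left out in turn, the median of the others misses the calculated barrier by 3.3 kcal/mol on the mean; 58% of these estimates lie within two kcal/mol. For this reaction, left out of the count, the card says 45.3 kcal/mol. This reaction's own calculation finds a barrier of 53.1 kcal/mol. The range of eight in ten of the card's barriers has this one over its upper end. The estimate missed by 7.8 kcal/mol, too low; that is larger than the card's mean error of 3.3 kcal/mol. At the saddle point, the card has C3-C6 between 1.69 Å and 1.80 Å in eight of ten reactions and estimates 1.75 Å; calculated: 1.80 Å; the card has C2-O8 between 2.14 Å and 2.22 Å in eight of ten reactions and estimates 2.19 Å; calculated: 2.15 Å.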